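Let us begin with what is on the board. On one side stands the azomethine ylide `[CH2-:9]/[N+:7](C)=[CH:8]\C#N`: N7 carries a methyl group and is joined to the methylene end C9 and to C8, and the cyano group sits on C8. On the other side stands a terminal alkene, `[CH2:4]=[CH:3]C(F)(F)C(F)(F)F` in the pentafluoroethyl member and `[CH2:4]=[CH:3]C` in the methyl member. Its two reacting carbons are C3 and C4. C4 is the bare methylene end, and C3 carries the group that we vary. C8-C4 and C9-C3 are the two bonds that form, and C4-C3 and N7-C8 each drop to a single bond. The varied group therefore sits right on an atom that gains a bond. Each product is a five-membered ring with the nitrogen in it, for instance `CN1C[C@H](C(F)(F)C(F)(F)F)C[C@H]1C#N`.

What should this one change do? The forecaster reasoned that a dipole like this one should react best with an alkene with a low-lying empty orbital. It thought that the methyl group would raise the orbital energies of the alkene. The forecaster expected the fluorines of the pentafluoroethyl group to withdraw electron density and to lower that empty orbital. The forecaster judged that the size of the group would take back a portion of this gain and would leave the rest standing. The forecaster concluded that the pentafluoroethyl member would have the lower barrier, and it guessed a definite size for the gap.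

Throughout, the level is ωB97M-V/def2-TZVP//B3LYP-D3(BJ)/def2-SVP in the gas phase and the energies are given in electronic energy, unless something else is named; a barrier is counted from the separated molecules. The members are compared by their endo transition states, and the exo ones are left out. On the direction of the effect, the blind forecast that the pentafluoroethyl member would have the lower barrier holds: the barrier in electronic energy above the separated molecules at ωB97M-V/def2-TZVP//B3LYP-D3(BJ)/def2-SVP in the gas phase for the pentafluoroethyl member, -2.9 kcal/mol, is lower than that for the methyl member, 4.7 kcal/mol. The blind forecast of 3.0 kcal/mol for the gap by which the pentafluoroethyl member would lie below the other, both barriers taken in electronic energy above the separated molecules at ωB97M-V/def2-TZVP//B3LYP-D3(BJ)/def2-SVP in the gas phase, came out 4.6 kcal/mol too small. Between the two members, the barrier in electronic energy above the separated molecules at ωB97M-V/def2-TZVP//B3LYP-D3(BJ)/def2-SVP in the gas phase of the pentafluoroethyl member lies 7.6 kcal/mol below that of the methyl member.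

Now we go to the transition states. The group sits on C3, and the bond to ask about is C9-C3. C9-C3 at the transition state of the pentafluoroethyl member, 2.41 Å, is longer than that bond at the transition state of the methyl member, 2.28 Å. The other forming bond is C8-C4, at the bare methylene end. C8-C4 at the transition state of the pentafluoroethyl member, 2.42 Å, is shorter than that bond at the transition state of the methyl member, 2.50 Å. Within each structure we lay the two distances next to each other. C8-C4 at the transition state of the methyl member, 2.50 Å, is longer than C9-C3, 2.28 Å. C8-C4 at the transition state of the pentafluoroethyl member, 2.42 Å, and C9-C3, 2.41 Å, are about the same.

We turn to bond orders, and the bond orders are of Wiberg's kind, in the IAO basis, at B3LYP-D3(BJ)/def2-SVP. How far have the forming bonds come? The mean share of their change in bond order that the two forming bonds have made at the transition state of the methyl member, 28%, and that at the transition state of the pentafluoroethyl member, 25%, are about the same. C8-C4 and C9-C3 are about equally far along at the transition state of the pentafluoroethyl member. How evenly do the two bonds form in each member? The synchronicity at the transition state of the pentafluoroethyl member, 0.98, is larger than that at the transition state of the methyl member, 0.89. And where on the path do these structures stand? The transition state is early in both members.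

Where does the step end? The reaction energy in electronic energy between the separate, relaxed molecules of the two sides at ωB97M-V/def2-TZVP//B3LYP-D3(BJ)/def2-SVP in the gas phase for the pentafluoroethyl member, -66.0 kcal/mol, is lower than that for the methyl member, -62.8 kcal/mol. There is also a second pair of barriers, and the barrier in electronic energy above the separated molecules at B3LYP-D3(BJ)/def2-SVP in the gas phase for the methyl member, 1.6 kcal/mol, is higher than that for the pentafluoroethyl member, -7.0 kcal/mol.

Does the C9-C3 distance at the transition state go along with the barrier in this pair?

In this pair the lower barrier in electronic energy above the separated molecules at ωB97M-V/def2-TZVP//B3LYP-D3(BJ)/def2-SVP in the gas phase goes with the longer C9-C3 distance at the transition state.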